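`[CH:4]#[N+:1][CH2-:6].CC(=O)[C:8](C)=[CH2:2]`

C4-C2 and C6-C8 are the bonds to make in `[CH:4]#[N+:1][CH2-:6].CC(=O)[C:8](C)=[CH2:2]>>CC(=O)[C@:8]1(C)[CH2:6][N:1]=[CH:4][CH2:2]1`, and nothing has to break outright. C2-C8 drops to a single bond. Note to self: read each partner atom by atom and keep the pairing straight.

Left-hand partner, `[CH:4]#[N+:1][CH2-:6]`: a three-atom chain with N1 in the middle. C4 carries one hydrogen and a triple bond to N1. C6 is a methylene end with a formal negative charge, and N1 bears the formal positive charge. Both ends of the chain are carbons, and each of them picks up a new neighbour.

Right-hand partner, `CC(=O)[C:8](C)=[CH2:2]`: the terminal methylene carbon C2 is doubly bonded to C8, and C8 carries a methyl group and an acetyl group. The pairing as drawn puts C4 on the unsubstituted carbon C2 and C6 on the substituted carbon C8.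

Now the product, `CC(=O)[C@:8]1(C)[CH2:6][N:1]=[CH:4][CH2:2]1`. Three ring atoms come from the chain and two from the other partner, so the ring has five atoms: C8, C6, N1, C4 and C2, in that order around the ring. N1 is now doubly bonded to C4, and C4 keeps its hydrogen. C2 and C6 are ring methylenes. C8 is the one stereocentre, and it holds the methyl and acetyl groups. The formal charges of the chain are gone in the drawing of the product. C4-C2 and C6-C8 form in the same step, so one saddle point connects the two sides.

Each number in a solvent rests on single points at the gas-phase geometries, in electronic energy at B3LYP-D3(BJ)/def2-SVP, and is set against the gas phase; the barrier is counted from the complex of the two partners; up to 0.5 kcal/mol counts as about the same. At the saddle point in question, the acetyl carbonyl group is s-trans to the reacting C2-C8 double bond. For this step the calculation finds a barrier of 5.8 kcal/mol in the gas phase. With the conductor-like model, acetonitrile lowers the barrier by 1.3 kcal/mol; toluene lowers it by 0.6 kcal/mol. The acetyl group on C8 has the same connectivity on both sides of the arrow. With SMD, acetonitrile lowers the barrier by 1.1 kcal/mol; toluene lowers it by 0.6 kcal/mol. For each solvent the two continuum models, the conductor-like one and SMD, give barriers within 0.5 kcal/mol of each other. By charge is meant the IAO charge. The labelled atoms are C4, N1 and C6 of the chain and C2 and C8 of the other partner: C4-C2 and C6-C8 form, C2-C8 drops to a single bond, and N1-C6, drawn single on both sides, also counts among the bonds that change. The labelled atoms bear 0.12 e less charge, whatever its sign, at the transition state than at the reactant end of the path. Take 100 steps computed alike whose labelled atoms bear over 0.10 e less charge, signs aside, at the transition state: acetonitrile in the conductor-like model lowers the barrier in 31 of them, leaves it about the same in 35 and raises it in 34; this step is among the 31 with the lower barrier; in SMD acetonitrile lowers this step's barrier.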